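The forecaster thought first of a single hydrogen hopping between two neighbouring ring carbons. That much can be read from the drawing `C[n:7]1cc[cH:9][c:2]1N>>C[N:7]1[CH+]C=[C-:9][C@H:2]1N`. In the reactant `C[n:7]1cc[cH:9][c:2]1N` a five-membered ring holds the methyl-bearing nitrogen N7, and next to it C2, which carries the amino group. C9 is the ring carbon on the other side of C2, and it carries H9. In the product `C[N:7]1[CH+]C=[C-:9][C@H:2]1N` the former H9 stands on C2. C2-H9 forms and C9-H9 breaks. H9, C9 and C2 are the reacting atoms, so the transition state contains a ring of three atoms.

What would the product cost? The forecaster reasoned that the starting ring would be stabilised by the ring nitrogen and by the amino group. It reasoned that the product, with a four-bonded C2 and formal charges of opposite sign on two ring carbons, should lie very high above the starting material. The barrier would then have to lie above that difference.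

How costly should the hop itself be? The forecaster argued that a hydrogen bridging two directly bonded carbons would have poor overlap with both. It thought that the lone pairs of the amino group and of the ring nitrogen could support the positive character that might build up in the ring, but that this help would only trim the cost. From this the forecaster guessed its barrier.

Where on the path should the saddle point sit? The forecaster reasoned that a product so high in energy should be resembled by the transition state. The hydrogen was expected to be already close to C2, with both bonds still stretched because the two carbons are neighbours. So the forecaster expected the new bond to be the shorter of the two, and it guessed a late transition state.

Now the geometry from the calculation. The hydrogen starts with a C9-H9 distance of 1.09 Å at the reactant end of the path and ends with a C2-H9 distance of 1.11 Å at the product end of the path. In between, the saddle point shows C2-H9 at 1.22 Å and C9-H9 at 1.48 Å at the transition state, and it carries a single imaginary frequency of 833i cm-1. In that mode, C9-H9 makes up 81% of the stretching of the two forming and breaking bonds in the imaginary mode.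

How far have the two bonds changed at that point? A convention is needed here: by bond order is meant the Wiberg bond order in the IAO basis, by charge the IAO charge, at B3LYP-D3(BJ)/def2-SVP. The calculation gives C2-H9 with a bond order of 0.60 at the transition state and C9-H9 with a bond order of 0.30. Counted as progress, the two forming and breaking bonds have made 68% of their change in bond order on average. On the shape of the path, along the path the bonds change in one stage, and the calculation gives a synchronicity of 0.97 at the transition state.

What do the ring bonds at C2 look like? The calculation gives C9-C2 with a bond order of 1.14 at the transition state and N7-C2 with a bond order of 1.03.

Where does the charge go? For the carbon that gives up the hydrogen the calculation gives a charge of -0.25 e on C9 at the reactant end of the path and a charge of -0.35 e on C9 at the transition state. The hydrogen itself has a charge of 0.13 e on H9 at the reactant end of the path and a charge of 0.20 e on H9 at the transition state.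

How high is the climb? One convention covers the energies: unless something else is named, an energy here is an electronic energy at ωB97M-V/def2-TZVP on geometries from B3LYP-D3(BJ)/def2-SVP in the gas phase, and a barrier is counted from the minimum at the reactant end of the path. The calculation gives a 71.9 kcal/mol barrier in electronic energy above the minimum at the reactant end of the path at ωB97M-V/def2-TZVP//B3LYP-D3(BJ)/def2-SVP in the gas phase. For the step as a whole it gives a reaction energy of 64.6 kcal/mol in electronic energy between the minima at the two ends of the path at ωB97M-V/def2-TZVP//B3LYP-D3(BJ)/def2-SVP in the gas phase.

What became of the guesses? On the energy, the blind forecast of 62.0 kcal/mol for the barrier in electronic energy above the minimum at the reactant end of the path at ωB97M-V/def2-TZVP//B3LYP-D3(BJ)/def2-SVP in the gas phase came out 9.9 kcal/mol too low. On the place of the saddle point, the blind forecast that the transition state would be late holds: the transition state is late. On the new bond, the blind forecast of 1.30 Å for C2-H9 at the transition state came out 0.08 Å too long, which counts as a hit. On the old bond, the forecast of 1.42 Å for C9-H9 came out 0.06 Å too short, which counts as a hit.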